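Here is what I have: `c1c(C(/[CH:9]=[CH:2]/c2ncccc2)=O)ccc(c1)NC(C)=O.[CH:6]1=[CH:8]C[CH:3]=[CH:7]1.C(=S)(Nc1cc(C(F)(F)F)cc(c1)C(F)(F)F)Nc1cc(C(F)(F)F)cc(C(F)(F)F)c1>>[C@@H:3]12C[C@H:8]([C@@H:9](C(c3ccc(cc3)NC(C)=O)=O)[C@@H:2]2c2ccccn2)[CH:6]=[CH:7]1.FC(F)(F)c1cc(C(F)(F)F)cc(NC(Nc2cc(cc(C(F)(F)F)c2)C(F)(F)F)=S)c1`. I look at the reacting atoms. C9 and C2 make up the alkene, drawn trans, and each carries one hydrogen. C9 bears the ketone carbonyl, and the far side of that ketone is a benzene ring with an acetamide group para to it. C2 bears a pyridyl ring, joined through the ring carbon next to the ring nitrogen. The cyclopentadiene has its double bonds at C3-C7 and C6-C8, with C7-C6 single between them, and a methylene carbon joins C3 to C8. The diaryl thiourea has two trifluoromethyl groups on each aryl ring, and it stands on both sides of the arrow as drawn.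

This is a Diels-Alder reaction of an unsaturated carbonyl compound with a thiourea or squaramide beside it.

Two bonds must form: C2-C3 and C9-C8. C9-C2 becomes single. C3-C7 and C6-C8 drop to single bonds as well, and C7-C6 becomes a double bond.

The forecaster reasoned that the diaryl thiourea would bind the ketone oxygen through both its hydrogens on nitrogen. It reasoned that charge building on that oxygen would draw electron density out of the alkene. The forecaster argued that the ketone would polarise the alkene and make C2 the electrophilic end. C3 should therefore attack C2, and C2-C3 should be the more advanced bond. It expected C9-C8 at the saddle to be clearly longer. It thought this binding should widen the difference between the two. The forecaster judged that the same activation should take energy off the barrier. It also judged that the acetamide group would slightly weaken the ketone as an acceptor.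

Now the transition state. The calculation places C2-C3 at 2.04 Å and C9-C8 at 2.42 Å in the transition state. The forecast of 2.05 Å for C2-C3 turned out 0.01 Å too long. Now for C9-C8, the forecast of 2.60 Å for C9-C8 turned out 0.18 Å too long.

How far has each bond changed there? The bond orders are of Wiberg's kind, by GFN2-xTB. For the forming bonds I read a bond order of 0.41 for C2-C3 at the saddle and a bond order of 0.21 for C9-C8. The alkene link shows a bond order of 1.38 for C9-C2. Around the diene I read a bond order of 1.40 for C3-C7, a bond order of 1.40 for C7-C6 and a bond order of 1.50 for C6-C8. For scale I set beside the forming bonds a C2-C3 distance of 1.57 Å at the product end and a C9-C8 distance of 1.58 Å in the path's last minimum.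

Now the energy. Energies and structures are those of the neural network potential OrbMol v2. The potential aims to copy ωB97M-V in def2-TZVPD. Geometries and energies both include a correction from a small network taught on like steps at the potential's target DFT level. Barriers count from the minimum on the reactant side, in gas-phase electronic energy; at the reactant end the molecules form one complex. The calculation shows an activation barrier of 17.4 kcal/mol. The blind guess of 13.0 kcal/mol for the barrier lay 4.4 kcal/mol too low. Last comes a reaction energy of -18.9 kcal/mol between the minima at either end, the products lying together as one complex. The barrier is counted from one conformer and arrangement of the partners, and a lower one is not ruled out. Not drawn is a hydrogen bond at all three points, from a hydrogen on nitrogen of the diaryl thiourea to a carbonyl oxygen. The drawing leaves out a hydrogen bond from another hydrogen on nitrogen of the diaryl thiourea to a carbonyl oxygen, present at all three points. The carbonyl group on the alkene lies under the diene (endo), and the other approach is not told here.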